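`C[C:4]1=[CH:9][S:3][C@@H:1]1Cc1ccccc1`

The benzyl group sits on C1, a ring carbon that also carries one hydrogen and is bonded to S3. The methyl group sits on the neighbouring ring carbon, C4, which is double-bonded to C9. C9 carries a hydrogen and is bonded to S3, and that closes the ring. The ring holds four atoms. The change as drawn is `C[C:4]1=[CH:9][S:3][C@@H:1]1Cc1ccccc1>>C/[C:4]([CH:9]=[S:3])=[CH:1]\Cc1ccccc1`. The step drawn here, read from left to right, is a four-electron ring opening of a 2H-thiete.

As drawn, S3-C1 breaks. S3-C9 rises to a double bond, C4-C1 rises to a double bond, and C9-C4 drops to a single bond. The methyl and benzyl groups stay on their carbons, now on an open chain. Two things are open from the drawing. How far does the sulfur-carbon bond stretch at the saddle point, and do the other three bonds shift along with it?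

The optimised structures have an S3-C1 distance of 1.89 Å at the reactant end of the path and an S3-C1 distance of 2.49 Å at the transition state. The charges are IAO charges and the bond orders are of Wiberg's kind, in the IAO basis, at B3LYP-D3(BJ)/def2-SVP. For the bond being cut, the calculation shows S3-C1 with a bond order of 0.56 at the transition state. S3-C1 has made 50% of its change in bond order. And the other three bonds? The same structure has S3-C9 with a bond order of 1.37, C4-C1 with a bond order of 1.28 and C9-C4 with a bond order of 1.55.

Which end of the breaking bond takes up electrons as it stretches? The closed ring has 0.07 e on S3 at the reactant end of the path and -0.14 e on C1. The saddle point has -0.10 e on S3 at the transition state and -0.02 e on C1.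

Where between ring and open chain does this structure lie? The transition state is central. Do the bonds shift in one go or in separate phases? Along the path the bonds change in one stage.

Now the cost of opening the ring. Unless something else is named, an energy here is an electronic energy at ωB97M-V/def2-TZVP on geometries from B3LYP-D3(BJ)/def2-SVP in the gas phase and a barrier is counted from the minimum at the reactant end of the path. For this step the calculation gives a barrier of 26.7 kcal/mol at ωB97M-V/def2-TZVP//B3LYP-D3(BJ)/def2-SVP in the gas phase, in electronic energy, above the minimum at the reactant end of the path. And where does the open chain end up relative to the ring? The step closes with a 1.1 kcal/mol reaction energy at ωB97M-V/def2-TZVP//B3LYP-D3(BJ)/def2-SVP in the gas phase, in electronic energy, between the minima at the two ends of the path.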